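`C[C:2]([CH:3]=[CH2:9])=[CH2:5].O=C1C=C(Cl)C(=O)[CH:6]=[CH:1]1`

Let us take the ring of atoms in which the bonds change, and walk round it: C9, C3, C2, C5, C1, C6, and back to C9. At the saddle point these reacting atoms form a ring of six atoms, and its shape is endo. Where do they come from? Four belong to the diene `[CH2:9]=[CH:3][C:2](=[CH2:5])C`, which carries its methyl group on C2. The other two, C1 and C6, are a double bond of the chlorinated quinone `O=C1C=CC(=O)C(Cl)=C1`; you can see from the labelled drawing `O=C1C=C(Cl)C(=O)[CH:6]=[CH:1]1` that this is the double bond without the chlorine.

What has to happen? C9-C6 forms and C5-C1 forms. C9-C3 drops to a single bond, C2-C5 drops to a single bond, and C6-C1 drops to a single bond. C3-C2 rises to a double bond. You end with `C[C:2]1=[CH:3][CH2:9][C@@H:6]2C(=O)C(Cl)=CC(=O)[C@@H:1]2[CH2:5]1`, in which C1 and C6 are the two ring-fusion carbons.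

Now to the energies, and here you need a convention: what follows is electronic energy at B3LYP-D3(BJ)/def2-SVP in the gas phase wherever nothing else is named, with each barrier counted from the separated molecules. The saddle point and the minima on both sides were optimised at that level, and every other level is a single point on those structures. How high is the barrier at the geometry's own level? The optimisation yields a 4.8 kcal/mol barrier in electronic energy above the separated molecules at B3LYP-D3(BJ)/def2-SVP in the gas phase. What do the other levels say of this same saddle point, and by how much does each differ?

Take them by name. Keeping the basis set, you get a 2.6 kcal/mol barrier in electronic energy above the separated molecules at PBE0-D3(BJ)/def2-SVP//B3LYP-D3(BJ)/def2-SVP in the gas phase. Next comes a 9.2 kcal/mol barrier in electronic energy above the separated molecules at ωB97X-D/def2-SVP//B3LYP-D3(BJ)/def2-SVP in the gas phase. With the other basis set the result is a 13.2 kcal/mol barrier in electronic energy above the separated molecules at ωB97X-D/def2-TZVP//B3LYP-D3(BJ)/def2-SVP in the gas phase. The remaining single point gives an 11.3 kcal/mol barrier in electronic energy above the separated molecules at M06-2X/def2-TZVP//B3LYP-D3(BJ)/def2-SVP in the gas phase.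

And the reaction energy? At the geometry's own level the calculation finds a reaction energy of -44.7 kcal/mol in electronic energy between the separate, relaxed molecules of the two sides at B3LYP-D3(BJ)/def2-SVP in the gas phase. In the same order as above, you then meet a reaction energy of -55.7 kcal/mol in electronic energy between the separate, relaxed molecules of the two sides at PBE0-D3(BJ)/def2-SVP//B3LYP-D3(BJ)/def2-SVP in the gas phase. After it stands a reaction energy of -53.5 kcal/mol in electronic energy between the separate, relaxed molecules of the two sides at ωB97X-D/def2-SVP//B3LYP-D3(BJ)/def2-SVP in the gas phase. Then you have a reaction energy of -45.3 kcal/mol in electronic energy between the separate, relaxed molecules of the two sides at ωB97X-D/def2-TZVP//B3LYP-D3(BJ)/def2-SVP in the gas phase. The list closes with a reaction energy of -43.4 kcal/mol in electronic energy between the separate, relaxed molecules of the two sides at M06-2X/def2-TZVP//B3LYP-D3(BJ)/def2-SVP in the gas phase.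

Which way does each barrier differ from that of the geometry's own level? Set against B3LYP-D3(BJ)/def2-SVP, PBE0-D3(BJ)/def2-SVP//B3LYP-D3(BJ)/def2-SVP lowers the barrier, counted from the separated molecules, by 2.2 kcal/mol, both in electronic energy in the gas phase. Set against B3LYP-D3(BJ)/def2-SVP, ωB97X-D/def2-SVP//B3LYP-D3(BJ)/def2-SVP raises the barrier, counted from the separated molecules, by 4.4 kcal/mol, both in electronic energy in the gas phase. Set against B3LYP-D3(BJ)/def2-SVP, ωB97X-D/def2-TZVP//B3LYP-D3(BJ)/def2-SVP raises the barrier, counted from the separated molecules, by 8.4 kcal/mol, both in electronic energy in the gas phase. Set against B3LYP-D3(BJ)/def2-SVP, M06-2X/def2-TZVP//B3LYP-D3(BJ)/def2-SVP raises the barrier, counted from the separated molecules, by 6.5 kcal/mol, both in electronic energy in the gas phase.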